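Notes to self, starting from the reactant side as drawn. `CO[C@@H:7](C)[C:6]#[N:8]` is a nitrile built on one stereocentre, C7. That carbon carries four different things: a methoxy oxygen, a methyl group, a hydrogen and the cyano carbon C6. C6 is triply bonded to N8, and N8 has nothing else attached. The product `CO[C@@H:7](C)[N+:8]#[C-:6]` holds the same atoms, with the cyano unit turned round: C7 is now joined to N8, the triple bond is still drawn between N8 and C6, and the drawing puts a formal positive charge on N8 and a formal negative charge on C6, which has become the terminal atom. The methoxy and methyl groups on C7 are drawn unchanged. Reading the two drawings against each other, C7-C6 breaks and C7-N8 forms, all in a single step.

What sits on the three labelled atoms along the way? The ends meant below are the ends of the path.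

The IAO charges on the labelled atoms, at B3LYP-D3(BJ)/def2-SVP, in e, each at the reactant end of the path, at the transition state and at the product end: C6 0.10, -0.22, -0.09; C7 0.09, 0.24, 0.20; N8 -0.22, -0.29, -0.14.

C6 is the carbon of the cyano group, the atom that lets go of the stereocentre and ends up terminal. For this atom, C6 is more negative at the transition state than at either end of the path: by 0.32 e than at the reactant end, by 0.13 e than at the product end. C7 is the stereocentre itself, with the methoxy oxygen and the methyl group as its neighbours. The calculation finds that among the labelled atoms C7 has become more positive by 0.15 e on the way to the transition state, more than any other. And for the three atoms as a set, taken together, the labelled atoms bear more charge, whatever its sign, at the transition state than at either end of the path.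

Next question: how far has each of the two changing bonds come at the transition state? Both involve C7; the partner is the cyano carbon in one case and the cyano nitrogen in the other.

Reactant end of the path, transition state, product end: in that order, the Wiberg orders (IAO basis, at B3LYP-D3(BJ)/def2-SVP) of the bonds that change: C7-N8 0.03, 0.25, 0.94; C7-C6 1.00, 0.36, 0.03.

Put as shares of each bond's own change, of the bonds that form or break, C7-C6, which breaks, has come furthest at the transition state, 66% of its change in bond order, and C7-N8, which forms, least, 24%. Worth keeping in mind when redrawing this: C7-C6 is the link from the stereocentre to the cyano carbon, and C7-N8 is the link from the same stereocentre to the nitrogen end of that unit.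

How high is the climb for turning the cyano group round on C7? The computed path has a 51.2 kcal/mol barrier in electronic energy above the minimum at the reactant end of the path at ωB97M-V/def2-TZVP//B3LYP-D3(BJ)/def2-SVP in the gas phase.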